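Notes to self on the nitrile oxide cycloaddition. What the forecaster could see: the drawn structures, the list of bonds that change, the level and the medium. What it could not see: any number of the calculation. The reaction as drawn is `C[C:2]#[N+:8][O-:4].CN(C)/[CH:1]=[CH:7]/C=O>>CN(C)[C@@H:1]1[O:4][N:8]=[C:2](C)[C@H:7]1C=O`. To fix the names, partner A is `C[C:2]#[N+:8][O-:4]`, which bears C2, O4 and N8, and partner B is `CN(C)/[CH:1]=[CH:7]/C=O`, which bears C1 and C7. Reading the drawing: C2-C7 forms and O4-C1 forms, which closes a five-membered ring in the product. C1 bears the dimethylamino group and C7 bears the aldehyde group. The enal part is taken in its s-trans shape.

The forecast first. The forecaster reasoned that the amino group would push electron density through C1 onto C7. It thought that C7 would therefore act as the nucleophilic carbon toward C2. The forecaster pictured O4 closing onto C1 only toward the end, since the positive character on C1 should be steadied by the amino lone pair until then. From this it expected C2-C7 to be the shorter contact at the saddle point and O4-C1 to be distinctly longer. With one contact still long, the forecaster judged that the transition state would sit early overall. For the barrier, the forecaster argued that the push-pull substitution should narrow the frontier gap and that the dipole should be small enough to approach easily. It guessed a moderate climb, which it expected to lie below that of a plain alkene.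

Now the calculation, geometry before energy. The reacting atoms make a ring of five atoms at the saddle point, and the optimised structure has C2-C7 measuring 2.12 Å at the transition state. The forecast of 2.12 Å for C2-C7 was exactly right, which counts as a hit. The other new contact comes out as O4-C1 measuring 2.39 Å. On this second distance, the forecast of 2.60 Å for O4-C1 was 0.21 Å too long. For reference, the finished ring has C2-C7 measuring 1.52 Å at the product end of the path and O4-C1 measuring 1.48 Å.

Next question: how far have the bonds come at the saddle point? A word on definitions: the charges are IAO charges and the bond orders are of Wiberg's kind, in the IAO basis, at B3LYP-D3(BJ)/def2-SVP. Bond by bond, C2-C7 stands at 35% of its change in bond order at the transition state, and O4-C1 stands at 21% of its change in bond order. Over the pair, the two forming bonds have made 28% of their change in bond order on average. As for where the saddle point lies on the path, the blind forecast that the transition state would be early holds: the transition state is early. Also worth keeping: the path runs in one stage, and along the path C2-C7 changes before O4-C1.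

Then the energies. Convention for these notes: unless something else is named, an energy here is an electronic energy at ωB97M-V/def2-TZVP on geometries from B3LYP-D3(BJ)/def2-SVP in the gas phase, and a barrier is counted from the separated molecules. The distortion and interaction split is available at the geometry level: the 23.4 kcal/mol of electronic energy to distort partner A, the 5.7 kcal/mol of electronic energy to distort partner B and the electronic interaction energy of -23.4 kcal/mol between them add up to the barrier of 5.7 kcal/mol in electronic energy above the separated molecules at B3LYP-D3(BJ)/def2-SVP in the gas phase. The product side lies at a -39.1 kcal/mol reaction energy in electronic energy between the separate, relaxed molecules of the two sides at ωB97M-V/def2-TZVP//B3LYP-D3(BJ)/def2-SVP in the gas phase. The climb to the saddle point comes out as a barrier of 8.7 kcal/mol in electronic energy above the separated molecules at ωB97M-V/def2-TZVP//B3LYP-D3(BJ)/def2-SVP in the gas phase. The blind forecast of 12.0 kcal/mol for the barrier in electronic energy above the separated molecules at ωB97M-V/def2-TZVP//B3LYP-D3(BJ)/def2-SVP in the gas phase was 3.3 kcal/mol too high.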